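`CC(C)(C)[C:5]1=[CH:8][C@:11]2(C(F)(F)F)[C:2](=O)[O:3][C@H:4]1[CH:10]=[CH:7]2>>O=[C:2]=[O:3].CC(C)(C)[c:5]1[cH:4][cH:10][cH:7][c:11](C(F)(F)F)[cH:8]1`

`O=[N+]([O-])c1ccc([C:5]2=[CH:8][C@@:11]3(C(F)(F)F)[C:2](=O)[O:3][C@@H:4]2[CH:10]=[CH:7]3)cc1>>O=[C:2]=[O:3].O=[N+]([O-])c1ccc(-[c:5]2[cH:4][cH:10][cH:7][c:11](C(F)(F)F)[cH:8]2)cc1`

The pair shown is made of two reactions of a single class: from left to right as drawn, a retro-Diels-Alder loss of carbon dioxide from the bicyclic adduct of a 2-pyrone and an alkyne each time.

One group separates the two structures: C5 carries a tert-butyl group in the tert-butyl member and a 4-nitrophenyl group in the 4-nitrophenyl member. The left-hand side of each reaction holds one molecule, with C4 and C11 as bridgeheads. Three bridges link them: C5 and C8, joined by a double bond; C10 and C7, joined by a double bond; and the carbonyl carbon C2 with the ring oxygen O3. The right-hand side holds two molecules: carbon dioxide, which contains C2 and O3, and a benzene ring made of C4, C5, C8, C11, C7 and C10. The bonds C11-C2 and C4-O3 are gone, and no two atoms that are unbonded on the left are bonded on the right. O3-C2 rises to a double bond. C11-C7, C11-C8, C10-C4 and C4-C5, drawn single on the left, gain double-bond character in the benzene ring; C7-C10 and C8-C5, drawn double on the left, are also bonds of that ring. On the left, the varied group sits on C5, next to C4, an end of the breaking bond C4-O3, and two bonds from C11, an end of the breaking bond C11-C2. On the right, it sits on the benzene ring, on C5 between C4 and C8, and C8 lies between C5 and C11. Carbon dioxide contains no part of it.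

Both reaction energies are defined alike: the difference between the separate, relaxed molecules of the two sides, with the left-hand side subtracted; structures are not part of the comparison: reactants and products are those of B3LYP-D3(BJ)/def2-SVP, and so are the harmonic frequencies; what is compared throughout is the reaction energy at B3LYP-D3(BJ)/def2-SVP in the gas phase; two reaction energies within 1.0 kcal/mol of each other are too close to call; otherwise the more negative one is named as the lower; a molecule's zero-point-corrected energy takes in, beside the electronic energy, the energy that its harmonic vibrations keep at absolute zero.

In electronic energy the tert-butyl member shows a reaction energy of -46.5 kcal/mol, the 4-nitrophenyl member one of -49.2 kcal/mol: a difference of 2.7 kcal/mol, and the 4-nitrophenyl member lies lower.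

In the zero-point-corrected energy the reaction energy of the tert-butyl member is -48.1 kcal/mol and that of the 4-nitrophenyl member -50.9 kcal/mol; the 4-nitrophenyl member's reaction energy is the lower of the two, by 2.8 kcal/mol.

Subtracting the tert-butyl member's reaction energy from the 4-nitrophenyl member's gives the energy of a formal exchange: the 4-nitrophenyl member's reaction forwards, the tert-butyl member's backwards.

On going from electronic energy to the zero-point-corrected energy the reaction energy of the tert-butyl member shifts by -1.6 kcal/mol, the one of the 4-nitrophenyl member by -1.7 kcal/mol; that takes the difference from -2.7 kcal/mol to -2.8 kcal/mol: a change of 0.1 kcal/mol.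

From 245 reactions of this class 326 pairs were formed and counted: by size, reaction energies shift by 1.8 kcal/mol in the median and differences change by 0.1 kcal/mol; eight in ten differences change by no more than 0.2 kcal/mol; a lower member is named in electronic energy in 247 pairs; in the zero-point-corrected energy that member stays lower in 240, gives way in none, and the call is too close in 7; this pair was itself counted.

Given a further pair from this class, take the difference as it stands in electronic energy and use that value in the zero-point-corrected energy: eight pairs out of ten stay within 0.2 kcal/mol; the ranking is kept in 240 of 247 ranked pairs; single reaction energies are shifted at least twice as much, 1.8 kcal/mol against 0.1 kcal/mol in the median; agreement between the two settings is counted; the accuracy of the harmonic treatment is a separate matter.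

For this pair the rule is off by 0.1 kcal/mol, a miss within the 0.2 kcal/mol that covers eight pairs in ten; the ranking is the same both times: the 4-nitrophenyl member lies lower in electronic energy and in the zero-point-corrected energy.

How often such an estimate holds was counted on some computed cases of the class; for further cases it may hold less often.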